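Question: for the reaction `c1cc(-c2ccc(cc2)OC)cc2ccc[c:1](c12)[O-:2].C=C[CH2:7][Br:6]>>[O:2]([CH2:7]C=C)[c:1]1cccc2c1ccc(c2)-c1ccc(cc1)OC.[Br-:6]`, how high is the barrier and how long are the two changing bonds at the saddle point?

The forecaster could see the structures, the bonds that change, the level and the medium, and it could see no number of the calculation. The substrate carries a negatively charged oxygen, O2, on the ring carbon C1, and a methoxyphenyl group sits on the other ring of the naphthalene unit. In the allyl bromide, Br6 is bonded to the methylene carbon C7, which is joined to the vinyl group. As drawn, O2-C7 forms and C7-Br6 breaks. The change drawn is an SN2 attack on an alkyl halide by an aryloxide.

The forecaster pictured O2 attacking C7 from the back side, with bromide leaving along a nearly linear axis. The forecaster reasoned that the oxide charge spreads into the ring system and, mistakenly, that it spreads toward the methoxyphenyl ring, which in fact sits on a carbon that gets none of that charge by resonance. Such spreading should make O2 a softer, weaker nucleophile and raise the barrier somewhat. The forecaster reasoned that the vinyl group would lower the barrier by overlap with the partly vacant orbital at C7. Bromide should be a good leaving group, and the new carbon-oxygen bond should make the step clearly exothermic. From these points the forecaster inferred a figure for the barrier. The transition state should then be somewhat early, with a clear stretch in C7-Br6. The forecaster reasoned that a weak nucleophile must come close to expel bromide, and that this would keep O2-C7 from being very long.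

The origin of the energies and structures is OrbMol v2, which is a neural network potential. Barriers start from the two partners' complex, in gas-phase electronic energy, if nothing else is said.

How high is the step? The calculation gives it a barrier that comes to 12.3 kcal/mol. The blind forecast of 11.0 kcal/mol for the barrier came out 1.3 kcal/mol too low. The path was followed from one starting conformer.

The bonding at the saddle point is the next question. GFN2-xTB supplied the Wiberg bond orders and the charges. The transition state carries a bond order of 0.27 for O2-C7 in the transition structure, a bond order of 0.47 for C7-Br6 and a bond order of 1.34 for C1-O2.

Now the carbon-oxygen bond. The optimised structures have an O2-C7 distance of 1.43 Å at the product end of the path and O2-C7 at 2.09 Å at the saddle. The guess of 2.07 Å for O2-C7 came out 0.02 Å too short.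

The carbon-bromine bond comes next, with C7-Br6 at 1.98 Å at the reactant end of the path and C7-Br6 at 2.46 Å in the transition structure. The forecast of 2.33 Å for C7-Br6 proved 0.13 Å too short. The potential approximates ωB97M-V/def2-TZVPD.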